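The bonds to be made and broken come before anything else, and their labels stand in `COC(=O)c1ccc(/[N:8]=[C:4](\C)[N:6]=[N+:7]=[N-:5])cc1>>COC(=O)c1ccc(-[n:8]2[c:4](C)[n:6][n:7][n:5]2)cc1`. Only one bond forms, N8-N5, and no bond has to break outright. Do not take that from a name; read it off the atoms. On the left, N8 carries the aryl ring and is doubly bonded to C4. C4 carries the methyl group and N6, and N6, N7 and N5 make up the azide chain, with a formal plus charge on N7 and a formal minus charge on N5. On the right those formal charges are gone, and N8 is joined to N5, so a ring closes. The product holds a five-membered ring of four nitrogen atoms and one carbon atom. The ester group on the aryl ring stands unchanged on both sides.

The step drawn here, read from left to right, is an azide-tetrazole ring closure.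

A drawing of two end structures settles which atoms are joined, and a doubter asks nothing else of it. By bond order is meant the Wiberg bond order in the IAO basis, by charge the IAO charge. In that measure other bonds change as well, among them C4-N6, N8-C4 and N7-N5. In the drawing, with the new ring in its Kekulé form, C4-N6 becomes double and N8-C4 and N6-N7 become single, while N7-N5 is written as double on both sides.

The cost of all this needs an energy scale. Energies are given in electronic energy at B3LYP-D3(BJ)/def2-SVP in the gas phase, unless something else is named, and a barrier is counted from the minimum at the reactant end of the path.

Where does the transition state lie? The transition state lies at 34% of the stretch of the path in which the bonds change. How far apart are N8 and N5 at that spot? At 34% of the stretch of the path in which the bonds change the electronic energy at B3LYP-D3(BJ)/def2-SVP in the gas phase is 14.6 kcal/mol above the minimum at the reactant end of the path, with N8-N5 at 2.15 Å (bond order 0.33). How high is the climb? The calculation gives a barrier of 14.6 kcal/mol in electronic energy above the minimum at the reactant end of the path at B3LYP-D3(BJ)/def2-SVP in the gas phase. Beside it stands a barrier of 15.3 kcal/mol in electronic energy above the minimum at the reactant end of the path at ωB97M-V/def2-TZVP//B3LYP-D3(BJ)/def2-SVP in the gas phase.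

How is that transition state placed among the bond changes? Judged by how far the bond changes have come, the transition state is early. Do the bonds change in stages? Along the path the bonds change in one stage.

Where along the way is N8-N5 midway through its change? N8-N5 reaches half of its change at 59% of the stretch of the path in which the bonds change. Does N8-N5 ever reach the length and the bond order of a real bond, then? At 97% of the stretch of the path in which the bonds change the electronic energy at B3LYP-D3(BJ)/def2-SVP in the gas phase is 4.2 kcal/mol below the minimum at the reactant end of the path, with N8-N5 at 1.45 Å (bond order 1.09). At 97% of that stretch the path is not yet at its end: the energy there lies 6.5 kcal/mol above the minimum at the product end of the path. The whole step comes out with a reaction energy of -10.7 kcal/mol in electronic energy between the minima at the two ends of the path at B3LYP-D3(BJ)/def2-SVP in the gas phase.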